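I look at `[H]/[N:5]=[N:9]/[CH:1](C)[CH:4]=O>>C/[CH:1]=[N:9]/[NH:5][CH:4]=O` and name the bonds: C4-N5 forms and C1-C4 breaks. That makes one new bond and one lost bond. C1-N9 rises to a double bond, and N9-N5 drops to a single bond. Now I read the groups off the drawing. C1 carries the methyl group and stays on N9. C4 is the formyl carbon, and it leaves C1 for N5. N5 keeps its hydrogen. So the formyl group travels from carbon to the terminal nitrogen of the chain. At the saddle point the reacting atoms form a ring of four atoms: C1, C4, N5 and N9.

The geometry comes from one level. The saddle point and the minima on both sides were optimised at B3LYP-D3(BJ)/def2-SVP, and every other level is a single point on those geometries. I have two questions. How high is the barrier for this formyl shift? How far does that number differ from level to level?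

I need the convention before any energy. The level is B3LYP-D3(BJ)/def2-SVP in the gas phase and the energies are given in electronic energy, unless something else is named; a barrier is counted from the minimum at the reactant end of the path.

I take the shifts before the barriers, and I start with the dispersion term. At B3LYP-D3(BJ)/def2-SVP, in electronic energy, the D3(BJ) dispersion term moves the barrier, counted from the minimum at the reactant end of the path, by 0.6 kcal/mol, which counts as about the same. Two levels remain, and I take them one at a time. Set against B3LYP-D3(BJ)/def2-SVP, M06-2X/def2-TZVP//B3LYP-D3(BJ)/def2-SVP raises the barrier, counted from the minimum at the reactant end of the path, by 5.9 kcal/mol, both in electronic energy in the gas phase. Then the last one: set against B3LYP-D3(BJ)/def2-SVP, ωB97M-V/def2-TZVP//B3LYP-D3(BJ)/def2-SVP raises the barrier, counted from the minimum at the reactant end of the path, by 5.3 kcal/mol, both in electronic energy in the gas phase.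

Now I commit to the heights themselves, in the same order of levels. With the saddle point and the minima on both sides kept as optimised at B3LYP-D3(BJ)/def2-SVP, the barrier in electronic energy above the minimum at the reactant end of the path in the gas phase comes to 50.7 kcal/mol at B3LYP-D3(BJ)/def2-SVP, 50.1 kcal/mol at B3LYP/def2-SVP, 56.6 kcal/mol at M06-2X/def2-TZVP and 56.0 kcal/mol at ωB97M-V/def2-TZVP.

The reaction energy is still open. Where does the product minimum lie against the reactant minimum? The calculation gives a reaction energy of -25.4 kcal/mol in electronic energy between the minima at the two ends of the path at B3LYP-D3(BJ)/def2-SVP in the gas phase. Next comes a reaction energy of -26.3 kcal/mol in electronic energy between the minima at the two ends of the path at B3LYP/def2-SVP//B3LYP-D3(BJ)/def2-SVP in the gas phase. Then I have a reaction energy of -21.5 kcal/mol in electronic energy between the minima at the two ends of the path at M06-2X/def2-TZVP//B3LYP-D3(BJ)/def2-SVP in the gas phase. The last of the four is a reaction energy of -19.7 kcal/mol in electronic energy between the minima at the two ends of the path at ωB97M-V/def2-TZVP//B3LYP-D3(BJ)/def2-SVP in the gas phase.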